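`CN(C)C(=O)[C:4](=[O:9])[CH2:3][Si:1](C)(C)C`

Si1-O9 and Si1-C3 are the two bonds to keep an eye on in `CN(C)C(=O)[C:4](=[O:9])[CH2:3][Si:1](C)(C)C>>CN(C)C(=O)[C:4]([O:9][Si:1](C)(C)C)=[CH2:3]`. The step drawn here, read from left to right, is a 1,3-shift of a silyl group from carbon to oxygen.

Start with the reactant, read the way you read any substrate drawn on a page. It is an open chain with no ring and no formal charge. At its centre stand two carbonyl groups side by side. C4 is a ketone carbon, double-bonded to O9, and one of its neighbours is the carbonyl carbon of a dimethylamide group. Its other neighbour is C3, a methylene carbon carrying two hydrogens. C3 is also bonded to Si1, the silicon of a trimethylsilyl group, which bears three methyl groups and has C3 as its fourth partner. O9 is bonded to C4 and to nothing else. The path from Si1 to O9 runs through C3 and C4.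

Four bonds change in this step, and all four lie around that path. Si1-O9 forms. Si1-C3 breaks. C3-C4 rises to a double bond. C4-O9 drops to a single bond. The amide carbonyl, its nitrogen and the two methyl groups on that nitrogen stand outside the list of changing bonds, and so do the three methyl groups on silicon.

The product is a silyl enol ether and an isomer of the reactant. C3 is now a methylene end, double-bonded to C4, and O9 links C4 to Si1.

Geometries from B3LYP-D3(BJ)/def2-SVP; on them electronic energies in the gas phase, barriers from the reactant at its lowest located minimum. This step's barrier reads 35.9 kcal/mol at B3LYP/def2-SVP and 36.3 kcal/mol at B3LYP-D3(BJ)/def2-SVP, a move by +0.4 kcal/mol. Among the 118 steps of its class computed alike the median move is +1.0 kcal/mol; between -0.1 kcal/mol and +1.7 kcal/mol lie eight of ten: this step lies inside that span. What to allow for on a next step of this class computed alike: 1.1 kcal/mol around the barrier at B3LYP/def2-SVP with the class's median added, as in eight of ten or more of these steps. For this step the sum is 36.9 kcal/mol and the barrier at B3LYP-D3(BJ)/def2-SVP 36.3 kcal/mol: 0.6 kcal/mol apart, within the allowance; with nothing added the two barriers lie 0.4 kcal/mol apart; this step is itself among the 118 steps counted.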